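Which bonds between the labelled atoms have to be made and broken in `C[C:8](/[CH:7]=[N:4]/c1cccc(Cl)c1)=[N+:1]=[N-:9]>>C[c:8]1[cH:7][n:4](-c2cccc(Cl)c2)[n:9][n:1]1`, and what sits at the reacting atoms?

As drawn, from left to right, this step is a ring closure of an alpha-diazoimine to a 1,2,3-triazole.

N4-N9 has to be made: this new bond joins the imine nitrogen N4 to the terminal diazo nitrogen N9. No pair of bonded atoms has to come apart, so the drawing marks no bond as broken outright. The remaining work lies in the bond multiplicities along the chain. N4-C7 drops to a single bond, and so does N1-C8. C7-C8 rises to a double bond.

The left-hand molecule is an open chain with two functions side by side. C8, N1 and N9 form the diazo group, drawn with two consecutive double bonds, a positive formal charge on N1 and a negative one on N9. C7 and N4 form the imine, drawn with its double bond. The right-hand molecule is a neutral 1,2,3-triazole, a five-membered ring of C8, C7, N4, N9 and N1 with no formal charges, in which the three nitrogens stand in a row.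

As for the substituents, C8 carries a methyl group and C7 a hydrogen. N4 carries a phenyl ring with a chlorine at its meta position. N1 and N9 carry no substituent.

The two reaction energies told here are taken between the minima at the two ends of the path, as the product side's energy less the reactant side's; throughout this class one molecule becomes another; energies, geometries and harmonic frequencies alike come from B3LYP-D3(BJ)/def2-SVP, gas phase.

In electronic energy the reaction energy is -20.2 kcal/mol, with zero-point energy -18.1 kcal/mol: this step's correction comes to +2.1 kcal/mol.

Every vibration keeps some energy even at absolute zero, its zero-point energy; the number of molecules stays the same, so no free motion is traded for vibration: the correction comes from vibrations that have grown stiffer or softer.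

Whatever the class, over 550 computed steps in which one molecule becomes another, the largest with 23 non-hydrogen atoms, the correction has a median of +0.3 kcal/mol, and four in five lie between -1.0 kcal/mol and +2.1 kcal/mol; a step of an unknown class can go by its electronic reaction energy alone, give or take 1.8 kcal/mol.

Counting this class alone, 38 steps give a median correction of +2.0 kcal/mol, four in five between +2.0 kcal/mol and +2.2 kcal/mol; this step's own correction lies inside that range.

On a further step of the class the estimate of the reaction energy with zero-point energy is its electronic reaction energy plus 2.0 kcal/mol, give or take 0.2 kcal/mol (how far that range reaches from its median); a margin here is on the correction alone, not on the reaction energy's own accuracy.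

Worked on this step, the rule by the count of molecules keeps -20.2 kcal/mol; computed: -18.1 kcal/mol; 2.1 kcal/mol apart, outside the count's margin of 1.8 kcal/mol.

The class's rule on this step: -20.2 kcal/mol plus 2.0 kcal/mol gives -18.2 kcal/mol, 0.1 kcal/mol from the computed -18.1 kcal/mol, inside the class's margin of 0.2 kcal/mol; of the two the class's rule lands nearer.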